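`CS[C:4](=[S:3])[O:1][C:8](C)(C)[CH2:6]c1ccco1`

Start with the reactant, and look at what sits around the atoms that are going to react. C8 carries two methyl groups and the oxygen O1. Its neighbour C6 carries a furan ring and the hydrogen H6. C4 carries O1, a methylthio group and the doubly bonded sulfur S3. Here is the whole step as drawn: `CS[C:4](=[S:3])[O:1][C:8](C)(C)[CH2:6]c1ccco1>>CS[C:4]([SH:3])=[O:1].C[C:8](C)=[CH:6]c1ccco1`. What can you read off it? H6-S3 forms, H6-C6 breaks and C8-O1 breaks. C6-C8 rises to a double bond, O1-C4 rises to a double bond, and C4-S3 drops to a single bond. At the transition state the reacting atoms S3, H6, C6, C8, O1 and C4 form a ring of six atoms. The step drawn here, read from left to right, is a Chugaev elimination.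

Two questions are open for you now. How high is the barrier of this step? And when you quote it, which number do you mean, with one saddle point and several ways of counting? What follows is electronic energy at ωB97M-V/def2-TZVP on geometries from B3LYP-D3(BJ)/def2-SVP in the gas phase, with each barrier counted from the reactant at its lowest located minimum, wherever nothing else is named. The calculation gives the step a barrier of 36.6 kcal/mol in electronic energy above the reactant at its lowest located minimum at ωB97M-V/def2-TZVP//B3LYP-D3(BJ)/def2-SVP in the gas phase.

Now walk through the kinds of energy, one at a time. What happens once zero-point energy comes in? The step then has a barrier of 32.0 kcal/mol in electronic energy with zero-point energy above the reactant at its lowest located minimum at ωB97M-V/def2-TZVP//B3LYP-D3(BJ)/def2-SVP in the gas phase. The enthalpy of activation is the difference in enthalpy between the transition state and the reactant, which takes in the electronic energy, the zero-point energy and the thermal terms of both. For this step you find a barrier of 32.3 kcal/mol in enthalpy above the reactant at its lowest located minimum at ωB97M-V/def2-TZVP//B3LYP-D3(BJ)/def2-SVP in the gas phase. And free energy? Here the step has a barrier of 30.8 kcal/mol in free energy (harmonic, 1 atm) above the reactant at its lowest located minimum at ωB97M-V/def2-TZVP//B3LYP-D3(BJ)/def2-SVP in the gas phase. What about the low modes? Their treatment gives the step a barrier of 31.4 kcal/mol in free energy (low modes after Grimme, 1 atm) above the reactant at its lowest located minimum at ωB97M-V/def2-TZVP//B3LYP-D3(BJ)/def2-SVP in the gas phase. Change the standard state, and you have a barrier of 30.8 kcal/mol in free energy (harmonic, 1 M) above the reactant at its lowest located minimum at ωB97M-V/def2-TZVP//B3LYP-D3(BJ)/def2-SVP in the gas phase. The same change in the low-mode treatment gives a barrier of 31.4 kcal/mol in free energy (low modes after Grimme, 1 M) above the reactant at its lowest located minimum at ωB97M-V/def2-TZVP//B3LYP-D3(BJ)/def2-SVP in the gas phase.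

From where do you count? Up to now the zero was the reactant at its lowest located minimum. The minimum at the reactant end of the path is a starting point of its own. Counted from there, the step has a barrier of 35.9 kcal/mol in electronic energy above the minimum at the reactant end of the path at ωB97M-V/def2-TZVP//B3LYP-D3(BJ)/def2-SVP in the gas phase.

Where does the step lead? The calculation finds a reaction energy of 7.1 kcal/mol in electronic energy between the minima at the two ends of the path at ωB97M-V/def2-TZVP//B3LYP-D3(BJ)/def2-SVP in the gas phase. The step has a reaction energy of 3.6 kcal/mol in electronic energy between the minima at the two ends of the path at B3LYP-D3(BJ)/def2-SVP in the gas phase.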